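Let us start at the reactant end of the path and put the molecule on the board: `CC(C)(C)C1=CCOC1`, and with its labels `CC(C)(C)[C:4]1=[CH:3][CH2:1]O[CH2:9]1`. We read round the ring. C1 carries two hydrogens, one of which we label H1, and it is joined to C3 on one side and to the ring oxygen on the other. From the oxygen we go on to C9, which also carries two hydrogens, one of them named H9. C9 is joined to C4, and C4 holds the tert-butyl group. C4 is joined to C3 by the one double bond of the ring, and C3 holds a single hydrogen. That closes a ring of five atoms, four carbons and one oxygen. So the two methylene carbons, C1 and C9, both stand next to the oxygen.

Now the right-hand side of the arrow: `CC(C)(C)[c:4]1[cH:3][cH:1]o[cH:9]1` and `[H][H]`. All five ring atoms are still there, and the tert-butyl group still stands on C4. C1 and C9 now keep one hydrogen each, C3 keeps its own, and H1 and H9 have left as a molecule of their own.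

The step drawn here, read from left to right, is a loss of dihydrogen from a five-membered ring (a 1,4-elimination across the ring).

Let us list what has to change. H1-C1 breaks. C9-H9 breaks. H1-H9 forms. Inside the ring, C1-C3 rises to a double bond, C4-C9 rises to a double bond, and C3-C4 drops to a single bond. So two bonds break, one forms, and three ring bonds change their order, while the two carbon-oxygen bonds stay as drawn.

That list leaves three things open. How high is the saddle point between the two ends? Where does it lie in the stretch in which the bonds change? And do H1-C1 and C9-H9 change together, or does one of them go first?

We need two conventions before we walk the path. The level is B3LYP-D3(BJ)/def2-SVP in the gas phase and the energies are given in electronic energy, unless something else is named; a barrier is counted from the minimum at the reactant end of the path. The bond orders are of Wiberg's kind, in the IAO basis.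

Three bonds carry the reaction, the two that break and the one that forms, and we keep our eyes on them. In the calculation, at 1% of the stretch of the path in which the bonds change the electronic energy at B3LYP-D3(BJ)/def2-SVP in the gas phase is 21.9 kcal/mol above the minimum at the reactant end of the path, with H1-H9 at 1.67 Å (bond order 0.04), H1-C1 at 1.17 Å (0.87), C9-H9 at 1.16 Å (0.87).

Next we go to the top of the climb. The transition state comes at 37% of the stretch of the path in which the bonds change, and judged by how far the bond changes have come, the transition state is central. For this saddle point the calculation gives a barrier in electronic energy above the minimum at the reactant end of the path at B3LYP-D3(BJ)/def2-SVP in the gas phase that comes to 51.1 kcal/mol. Beside it stands a barrier in electronic energy above the minimum at the reactant end of the path at ωB97M-V/def2-TZVP//B3LYP-D3(BJ)/def2-SVP in the gas phase that comes to 53.9 kcal/mol.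

We turn to the two bonds that break, one on each side of the ring oxygen. Along the path the bonds change in one stage. Along the path H1-C1 and C9-H9 change together, and at the transition state, H1-C1 and C9-H9 are about equally far along.

Now we look at the same three bonds once more, on the product side of the saddle point. We find that at 79% of the stretch of the path in which the bonds change the electronic energy at B3LYP-D3(BJ)/def2-SVP in the gas phase is 32.4 kcal/mol above the minimum at the reactant end of the path, with H1-H9 at 0.78 Å (bond order 0.87), H1-C1 at 1.95 Å (0.09), C9-H9 at 1.94 Å (0.09). At 79% of that stretch the path is not yet at its end: the energy there lies 20.5 kcal/mol above the minimum at the product end of the path. The step has a reaction energy in electronic energy between the minima at the two ends of the path at B3LYP-D3(BJ)/def2-SVP in the gas phase that comes to 11.9 kcal/mol.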